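Take this step: `CN(C)C(=O)[C:2]1=[C:5](Cl)[C:6](=[O:7])[C:8](=[O:1])[O:3]1>>CN(C)C(=O)[C:2]([C:5](Cl)=[C:6]=[O:7])=[O:3].[C-:8]#[O+:1]`. Which bonds have to be made and broken here? Two bonds break, O3-C8 and C8-C6, and no two atoms that stand apart in the reactant become bonded. Everything else you see is a change of bond order between atoms that are already neighbours.

Look at the reactant now. It is a five-membered ring with one oxygen atom among its members. Go round it and you meet C2, C5, C6, C8 and O3, and then you are back at C2. C2 carries the dimethylamide group, C5 carries the chlorine, and C6 and C8 carry the carbonyl oxygens O7 and O1. The double bond inside the ring is C5-C2.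

Which atom stands at both breaking bonds? C8 does. Its neighbours are O1, O3 and C6, so take away O3 and C6 and you are left with O1 alone. C8 leaves the ring with O1 as carbon monoxide, `[C-:8]#[O+:1]`, and C8-O1 rises to a triple bond.

What becomes of the rest? The ring is gone and an open chain remains, `CN(C)C(=O)[C:2](=[O:3])[C:5](Cl)=[C:6]=[O:7]`. Follow its two loose ends. O3 now has C2 as its one neighbour, and O3-C2 rises to a double bond. C2 cannot keep two double bonds as well as the dimethylamide group, so C5-C2 drops to a single bond. At the other end, C6 is left with the neighbours C5 and O7, and C6-C5 rises to a double bond. C6-O7 is drawn double on both sides, so C5, C6 and O7 make up a ketene end, with the chlorine still on C5.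

So one ring goes in and two molecules come out. How high is the pass between them?

No structure was relaxed in a solvent: each number there rests on single points at the gas-phase geometries and is set against the gas phase; energies are electronic, at B3LYP-D3(BJ)/def2-SVP, the barrier counted from the minimum at the reactant end of the path; 0.5 kcal/mol or less counts as about the same. For this ring opening the calculation gives a barrier of 28.1 kcal/mol in the gas phase. With the conductor-like model, acetonitrile raises the barrier by 2.5 kcal/mol; toluene raises it by 1.4 kcal/mol. With SMD, acetonitrile raises the barrier by 3.9 kcal/mol; toluene raises it by 2.4 kcal/mol. Between the conductor-like model and SMD the barrier differs most for acetonitrile: by 1.4 kcal/mol, SMD's being the higher. The charges are IAO charges. The labelled atoms are the ring atoms C2, C5, C6, C8 and O3 and the carbonyl oxygens O1 and O7: O3-C8 and C8-C6 break, O3-C2 and C6-C5 rise to double bonds, C5-C2 drops to a single bond, C8-O1 rises to a triple bond, and C6-O7 is drawn double on both sides. At the transition state the labelled atoms bear about as much charge, signs aside, as at the reactant end of the path. In every 100 steps computed alike whose labelled atoms bear about as much charge, signs aside, at the transition state, acetonitrile in the conductor-like model lowers the barrier in 51, raises it in 16 and leaves it about the same in 33: this step belongs to the 16 with the higher barrier; in SMD acetonitrile raises this step's barrier.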